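Start with what is drawn: `o1[cH:5][cH:6][cH:1][cH:3]1.NC(=O)[CH:9]=[CH2:8]>>NC(=O)[C@@H:9]1[C@@H:3]2O[C@@H:5]([CH:6]=[CH:1]2)[CH2:8]1`. What sits on the reacting atoms? C9 bears the carbamoyl group and C8 is a bare methylene end. C5 and C3 are the two ring carbons next to the oxygen, and each carries only hydrogen. C5-C8 and C3-C9 are the new bonds. C8-C9 drops to a single bond, C5-C6 and C1-C3 drop to single bonds, and C6-C1 gains double-bond character. The step drawn here, read from left to right, is a Diels-Alder reaction. The path you are following is the exo one, and at its transition state the reacting atoms form a ring of six atoms.

What would you guess from the structures alone? The forecaster reasoned that the amide on C9 would lower the dienophile's empty orbital and ease the reaction. The forecaster judged that the oxygen-containing ring would give up stabilisation on the way to the transition state. The forecaster concluded that this loss would push the barrier up, and it reasoned that the energy released would be held back as well.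

So how high is the barrier? For everything that comes next, the level is ωB97M-V/def2-TZVP//B3LYP-D3(BJ)/def2-SVP in the gas phase, the energies are given in electronic energy and a barrier is counted from the separated molecules, unless something else is named. The saddle point stands at a barrier that comes to 19.9 kcal/mol in electronic energy above the separated molecules at ωB97M-V/def2-TZVP//B3LYP-D3(BJ)/def2-SVP in the gas phase. The blind forecast of 19.0 kcal/mol for the barrier in electronic energy above the separated molecules at ωB97M-V/def2-TZVP//B3LYP-D3(BJ)/def2-SVP in the gas phase turned out 0.9 kcal/mol too low, which counts as a hit.

Now walk through the kinds of energy. Bring in zero-point energy and you reach a barrier that comes to 21.5 kcal/mol in electronic energy with zero-point energy above the separated molecules at ωB97M-V/def2-TZVP//B3LYP-D3(BJ)/def2-SVP in the gas phase. Enthalpy then gives a barrier that comes to 20.7 kcal/mol in enthalpy above the separated molecules at ωB97M-V/def2-TZVP//B3LYP-D3(BJ)/def2-SVP in the gas phase. Free energy comes next, with a barrier that comes to 34.2 kcal/mol in free energy (harmonic, 1 atm) above the separated molecules at ωB97M-V/def2-TZVP//B3LYP-D3(BJ)/def2-SVP in the gas phase. Swap the treatment of the low modes and you arrive at a barrier that comes to 34.4 kcal/mol in free energy (low modes after Grimme, 1 atm) above the separated molecules at ωB97M-V/def2-TZVP//B3LYP-D3(BJ)/def2-SVP in the gas phase. What about the standard state? A standard state is the fixed reference concentration at which the free energy of a dissolved species is counted. Change that reference and the harmonic treatment gives a barrier that comes to 32.3 kcal/mol in free energy (harmonic, 1 M) above the separated molecules at ωB97M-V/def2-TZVP//B3LYP-D3(BJ)/def2-SVP in the gas phase. The Grimme treatment then gives a barrier that comes to 32.5 kcal/mol in free energy (low modes after Grimme, 1 M) above the separated molecules at ωB97M-V/def2-TZVP//B3LYP-D3(BJ)/def2-SVP in the gas phase.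

And where do you start the count? The other zero on offer is the complex that the two molecules form at the reactant end of the path. Take that zero and you find a barrier that comes to 24.1 kcal/mol in electronic energy above the complex of the two partners at ωB97M-V/def2-TZVP//B3LYP-D3(BJ)/def2-SVP in the gas phase. Its free-energy counterpart is a barrier that comes to 28.7 kcal/mol in free energy (harmonic, 1 atm) above the complex of the two partners at ωB97M-V/def2-TZVP//B3LYP-D3(BJ)/def2-SVP in the gas phase. How far apart do the two zeros lie? Counted from the complex of the two partners the barrier in electronic energy at B3LYP-D3(BJ)/def2-SVP in the gas phase is 5.5 kcal/mol higher than counted from the separated molecules. One caution: in a basis of this size each partner borrows the other's basis functions once the two are close, which lowers the complex and the transition state by a few kcal/mol against the separated molecules (basis-set superposition).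

Where does the step lead? The path ends with a reaction energy that comes to -8.4 kcal/mol in electronic energy between the minima at the two ends of the path at ωB97M-V/def2-TZVP//B3LYP-D3(BJ)/def2-SVP in the gas phase. The cheaper functional shows a reaction energy that comes to -3.0 kcal/mol in electronic energy between the minima at the two ends of the path at B3LYP-D3(BJ)/def2-SVP in the gas phase. The free molecules show a reaction energy that comes to -16.0 kcal/mol in electronic energy between the separate, relaxed molecules of the two sides at ωB97M-V/def2-TZVP//B3LYP-D3(BJ)/def2-SVP in the gas phase. The blind forecast of -14.0 kcal/mol for the reaction energy in electronic energy between the separate, relaxed molecules of the two sides at ωB97M-V/def2-TZVP//B3LYP-D3(BJ)/def2-SVP in the gas phase turned out 2.0 kcal/mol too high, which counts as a hit.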